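The forecaster could see the two drawn structures, the list of bonds that change, and the level and medium of the calculation; no energy, no length and no bond order was available to it. The reactant is `CO[C:8](=O)[CH2:3]/[CH:6]=[CH:5]\N`, an open chain in which the ester carbon C8 is bonded to the methylene carbon C3. C3 is joined to the alkene carbon C6, and C6 is doubly bonded to C5, which bears the amino group. The product is `CO[C:8](=O)[CH:6]1[CH:5](N)[CH2:3]1`, a three-membered ring made of C3, C5 and C6, with the ester group now on C6 and the amino group still on C5. Reading one structure against the other, C3-C8 breaks, C6-C8 forms, C5-C3 forms, and C6-C5 drops to a single bond. No atom leaves and none is added, so the step is an isomerisation.

The forecaster pictured the ester carbon sliding from C3 to the neighbouring alkene carbon while C3 swings round to C5. It reasoned that such a shift coupled to ring closure would have no easy orbital route. The forecaster thought that the amino group would push electron density toward C6, and that the ester group would let C8 take up some negative character while it bridges. This push and pull was expected to ease the partial cleavage of the bond between C3 and C8 somewhat. The forecaster argued that the geometric demand of closing a small ring during the migration would still keep the cost very high, and that the loss of the conjugation of the amino group with the alkene would add to it. For the geometry, the forecaster assumed that the product would lie above the reactant in energy, so the forming bonds should already look product-like at the saddle point. C5-C3 was expected to be fairly short there. C6-C8 was expected to be somewhat longer, since the forecaster pictured the migrating carbon as still partly tied to C3. On the whole the transition state was expected to be central.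

The geometry comes first. At the saddle point the reacting atoms C3, C5, C6 and C8 form a ring of four atoms. For the bond that carries the ester group to its new place, the optimised structure has a C6-C8 distance of 1.50 Å at the transition state, next to a C6-C8 distance of 1.49 Å at the product end of the path. The blind forecast of 2.10 Å for C6-C8 at the transition state came out 0.60 Å too long. The ring-closing contact is the next to look at, and here the calculation finds a C5-C3 distance of 2.34 Å, against a C5-C3 distance of 1.50 Å at the product end of the path. On this distance, the blind forecast of 2.00 Å for C5-C3 at the transition state came out 0.34 Å too short. The breaking bond shows a C3-C8 distance of 1.73 Å, starting from a C3-C8 distance of 1.52 Å at the reactant end of the path.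

How far has each bond come in electronic terms? For what comes next, the bond orders are of Wiberg's kind, in the IAO basis and the charges are IAO charges, at B3LYP-D3(BJ)/def2-SVP. In the calculation C6-C8 has covered 90% of the way to its product bond order at the transition state, while C5-C3 has covered 26% of the way to its product bond order. For the bond that is given up, C3-C8 has covered 36% of the way to its product bond order. The former double bond appears as C6-C5 with a bond order of 1.10. As for the sequence, along the path C6-C8 changes before C5-C3, and along the path the bonds change in one stage. Over the whole set, on average the three forming and breaking bonds stand at 51% of their change in bond order at the transition state. Regarding the place of the saddle point on the path, the blind forecast that the transition state would be central holds: this is a central transition state.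

The energies remain. For these, the level is M06-2X/def2-TZVP//B3LYP-D3(BJ)/def2-SVP in the gas phase and the energies are given in electronic energy, unless something else is named; a barrier is counted from the minimum at the reactant end of the path. The isomerisation has a reaction energy of 9.0 kcal/mol in electronic energy between the minima at the two ends of the path at M06-2X/def2-TZVP//B3LYP-D3(BJ)/def2-SVP in the gas phase. The climb to the four-atom ring comes out as a 75.7 kcal/mol barrier in electronic energy above the minimum at the reactant end of the path at M06-2X/def2-TZVP//B3LYP-D3(BJ)/def2-SVP in the gas phase. The blind forecast of 60.0 kcal/mol for the barrier in electronic energy above the minimum at the reactant end of the path at M06-2X/def2-TZVP//B3LYP-D3(BJ)/def2-SVP in the gas phase came out 15.7 kcal/mol too low.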